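`Cl/[CH:8]=[CH:4]/[CH:6]=[CH2:7].CO/[CH:9]=[CH:5]/C=O`

I start with the ring of reacting atoms at the saddle point. It has six members: C8, C4, C6, C7, C9 and C5. Four of them come from the diene `Cl/[CH:8]=[CH:4]/[CH:6]=[CH2:7]`, which is s-cis there. Two come from its partner `CO/[CH:9]=[CH:5]/C=O`. The approach is endo.

Now the bonds. C7-C9 forms. C8-C5 forms. C6-C4 rises to a double bond. C7-C6 drops to a single bond. C4-C8 drops to a single bond. C9-C5 drops to a single bond. That closes the cyclohexene `CO[C@H:9]1[CH2:7][CH:6]=[CH:4][C@H:8](Cl)[C@@H:5]1C=O`. In it C8 carries the chlorine, C5 the aldehyde group, C9 the methoxy group. I commit to that picture and go on.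

What is open? How high is the saddle point above the two free molecules? And how far apart do the numbers stand when other levels are set on the same optimised structures? I need a convention for the energies: what follows is electronic energy at B3LYP-D3(BJ)/def2-SVP in the gas phase wherever nothing else is named, with each barrier counted from the separated molecules.

The geometry's own level comes to the front. The calculation finds a barrier in electronic energy above the separated molecules at B3LYP-D3(BJ)/def2-SVP in the gas phase that comes to 17.0 kcal/mol. Then single points, level by level. Next I take a barrier in electronic energy above the separated molecules at M06-2X/6-31G(d)//B3LYP-D3(BJ)/def2-SVP in the gas phase that comes to 18.9 kcal/mol. The same method with the other basis set yields a barrier in electronic energy above the separated molecules at M06-2X/6-311+G(d,p)//B3LYP-D3(BJ)/def2-SVP in the gas phase that comes to 20.7 kcal/mol. Then I note a barrier in electronic energy above the separated molecules at PBE0-D3(BJ)/def2-SVP//B3LYP-D3(BJ)/def2-SVP in the gas phase that comes to 14.7 kcal/mol. The series of barriers ends with a barrier in electronic energy above the separated molecules at ωB97X-D/def2-SVP//B3LYP-D3(BJ)/def2-SVP in the gas phase that comes to 20.5 kcal/mol.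

Now the reaction energies, in the same order. The optimised minima give a reaction energy in electronic energy between the separate, relaxed molecules of the two sides at B3LYP-D3(BJ)/def2-SVP in the gas phase that comes to -35.7 kcal/mol. After that I have a reaction energy in electronic energy between the separate, relaxed molecules of the two sides at M06-2X/6-31G(d)//B3LYP-D3(BJ)/def2-SVP in the gas phase that comes to -41.5 kcal/mol. Then there is a reaction energy in electronic energy between the separate, relaxed molecules of the two sides at M06-2X/6-311+G(d,p)//B3LYP-D3(BJ)/def2-SVP in the gas phase that comes to -38.6 kcal/mol. Next stands a reaction energy in electronic energy between the separate, relaxed molecules of the two sides at PBE0-D3(BJ)/def2-SVP//B3LYP-D3(BJ)/def2-SVP in the gas phase that comes to -44.4 kcal/mol. The fifth entry is a reaction energy in electronic energy between the separate, relaxed molecules of the two sides at ωB97X-D/def2-SVP//B3LYP-D3(BJ)/def2-SVP in the gas phase that comes to -42.7 kcal/mol.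

Now the shifts of the barrier against the geometry's own level. In electronic energy in the gas phase, the change from B3LYP-D3(BJ)/def2-SVP to M06-2X/6-31G(d)//B3LYP-D3(BJ)/def2-SVP raises the barrier, counted from the separated molecules, by 1.9 kcal/mol. In electronic energy in the gas phase, the change from B3LYP-D3(BJ)/def2-SVP to M06-2X/6-311+G(d,p)//B3LYP-D3(BJ)/def2-SVP raises the barrier, counted from the separated molecules, by 3.7 kcal/mol. In electronic energy in the gas phase, the change from B3LYP-D3(BJ)/def2-SVP to PBE0-D3(BJ)/def2-SVP//B3LYP-D3(BJ)/def2-SVP lowers the barrier, counted from the separated molecules, by 2.3 kcal/mol. In electronic energy in the gas phase, the change from B3LYP-D3(BJ)/def2-SVP to ωB97X-D/def2-SVP//B3LYP-D3(BJ)/def2-SVP raises the barrier, counted from the separated molecules, by 3.5 kcal/mol.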